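The bonds to be made and broken stand in `C[Si](C)(C)[C-:4]([CH:9]=[CH2:2])[N+:1]#[C:3]C>>C[Si](C)(C)[C:4]1=[CH:9][CH2:2][C:3](C)=[N:1]1`. C3-C2 forms, and the new bond closes the ring. C9-C2 drops to a single bond, and C4-C9 rises to a double bond. C3-N1 is drawn triple on the left and double on the right. The product has a five-membered ring.

As drawn, from left to right, this step is a 1,5-electrocyclisation of a C-vinyl nitrile ylide.

Three things stay open. How high is the saddle point between these two structures? How much does that height depend on the kind of energy quoted? And from which minimum is it counted?

Start with the height. Unless something else is named, an energy here is an electronic energy at ωB97M-V/def2-TZVP on geometries from B3LYP-D3(BJ)/def2-SVP in the gas phase, and a barrier is counted from the reactant at its lowest located minimum. The calculation puts the saddle point at a barrier of 11.3 kcal/mol in electronic energy above the reactant at its lowest located minimum at ωB97M-V/def2-TZVP//B3LYP-D3(BJ)/def2-SVP in the gas phase.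

What happens when the bare electronic energy gives way to the next kind? With zero-point energy included, the saddle point stands at a barrier of 10.7 kcal/mol in electronic energy with zero-point energy above the reactant at its lowest located minimum at ωB97M-V/def2-TZVP//B3LYP-D3(BJ)/def2-SVP in the gas phase. Enthalpy comes next, with a barrier of 10.0 kcal/mol in enthalpy above the reactant at its lowest located minimum at ωB97M-V/def2-TZVP//B3LYP-D3(BJ)/def2-SVP in the gas phase. Going from electronic energy to enthalpy at B3LYP-D3(BJ)/def2-SVP in the gas phase lowers the barrier, counted from the reactant at its lowest located minimum, by 1.3 kcal/mol.

Free energy is the next question. The harmonic treatment yields a barrier of 11.2 kcal/mol in free energy (harmonic, 1 atm) above the reactant at its lowest located minimum at ωB97M-V/def2-TZVP//B3LYP-D3(BJ)/def2-SVP in the gas phase. With the low modes treated after Grimme, the saddle point lies at a barrier of 11.3 kcal/mol in free energy (low modes after Grimme, 1 atm) above the reactant at its lowest located minimum at ωB97M-V/def2-TZVP//B3LYP-D3(BJ)/def2-SVP in the gas phase.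

What does the choice of standard state do to these figures? The standard state of a free energy for dissolved species is the reference concentration to which each species is referred. On that footing, the harmonic treatment gives a barrier of 11.2 kcal/mol in free energy (harmonic, 1 M) above the reactant at its lowest located minimum at ωB97M-V/def2-TZVP//B3LYP-D3(BJ)/def2-SVP in the gas phase. The low-mode treatment comes to a barrier of 11.3 kcal/mol in free energy (low modes after Grimme, 1 M) above the reactant at its lowest located minimum at ωB97M-V/def2-TZVP//B3LYP-D3(BJ)/def2-SVP in the gas phase.

Which minimum serves as the zero? The reactant end of the path is a starting point of its own, and from there the calculation arrives at a barrier of 11.1 kcal/mol in electronic energy above the minimum at the reactant end of the path at ωB97M-V/def2-TZVP//B3LYP-D3(BJ)/def2-SVP in the gas phase.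

Where does the ring closure lead? The closure shows a reaction energy of -49.2 kcal/mol in electronic energy between the minima at the two ends of the path at ωB97M-V/def2-TZVP//B3LYP-D3(BJ)/def2-SVP in the gas phase. It also carries a reaction energy of -39.5 kcal/mol in electronic energy between the minima at the two ends of the path at B3LYP-D3(BJ)/def2-SVP in the gas phase.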